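An isopropyl group and one hydrogen sit on the carbon end of the sulfine `CC(C)/C=[S+]/[O-]`, and an aryl ring with a chlorine meta to the triple bond sits on the internal carbon of the terminal alkyne `C#Cc1cccc(Cl)c1`. The step is `CC(C)/[CH:2]=[S+:6]/[O-:7].Clc1cccc([C:8]#[CH:3])c1>>CC(C)[C@@H:2]1[S:6][O:7][C:8](c2cccc(Cl)c2)=[CH:3]1`. As drawn, from left to right, this step is a 1,3-dipolar cycloaddition of a sulfine (a thiocarbonyl oxide) to an alkyne.

In the sulfine, C2 is doubly bonded to S6, and S6 also bears O7. The formal charges stand on these two heteroatoms: a positive charge on S6 and a negative charge on O7. The isopropyl group is the sole carbon substituent on C2. In the alkyne, C3 is the terminal carbon and bears a hydrogen, while C8 is the internal carbon and bears the aryl ring. Two bonds form in this step. C2-C3 joins the sulfine carbon to the terminal alkyne carbon, and O7-C8 joins the sulfine oxygen to the aryl-bearing alkyne carbon. C2-S6 drops to a single bond. C3-C8, a triple bond in the alkyne, is a double bond in the product. S6-O7 is drawn as a single bond on both sides of the arrow. At the saddle point the reacting atoms form a ring of five atoms. The product `CC(C)[C@H:2]1[CH:3]=[C:8](c2cccc(Cl)c2)[O:7][S:6]1` holds a new five-membered ring of one sulfur, one oxygen and three carbons, with no formal charge on S6 or O7. C2 is now a stereocentre bearing the isopropyl group, a hydrogen, S6 and C3; C8 bears the aryl ring and O7; C3 keeps its hydrogen.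

Counted from the separated molecules: electronic energies, gas phase, geometries from B3LYP-D3(BJ)/def2-SVP throughout. The barrier of this step: 9.7 kcal/mol at B3LYP-D3(BJ)/def2-SVP; 16.5 kcal/mol at B3LYP-D3(BJ)/def2-TZVP; the move, +6.8 kcal/mol. Eight of ten of the 511 steps of its class computed alike show a move between +6.9 kcal/mol and +9.8 kcal/mol, with a median of +8.2 kcal/mol: this step lies under the lower end of that span. Add the class's median to a barrier at B3LYP-D3(BJ)/def2-SVP: in eight of ten or more of these steps the sum lay within 1.6 kcal/mol of the barrier at B3LYP-D3(BJ)/def2-TZVP; on a next step of the class allow for as much. On this step itself 9.7 kcal/mol with the median added gives 17.9 kcal/mol, 1.4 kcal/mol from the 16.5 kcal/mol at B3LYP-D3(BJ)/def2-TZVP: within that allowance.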